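Let us begin with what the forecaster could see, and what it could not. It saw the two drawn structures, the list of bonds that change, and the method and medium. It saw no energy, no length and no frequency from the calculation. You are in the same position for the next few minutes, so look at the drawing with me.

The reactant is `C[C@@]1(O)CN2C[C@H]21`, and with labels it reads `C[C@@]1(O)C[N:7]2C[C@@H:2]12`. You have a three-membered ring and a four-membered ring that share the bond between C2 and N7. C2 carries the hydrogen H2. Next to C2 sits the ring carbon that bears the methyl group and the hydroxyl group. What has to happen? C2-H2 breaks. N7-H2 forms. The product is `C[C@@]1(O)C[NH+:7]2C[C-:2]21`, in which N7 is drawn with a positive formal charge and C2 with a negative one. No ring bond is on the list of changes, so both rings are still there at the end. H2, C2 and N7 are the reacting atoms, and they make a ring of three atoms at the transition state.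

How did the forecaster get from this to a barrier? The forecaster reasoned that the hydrogen would have to pass through a tight triangle with both of its bonds long and weak. It thought that the orbitals available for bridging would be poor. The forecaster argued that a charge-separated product should cost a great deal without a surrounding medium, and it expected the barrier to lie above that cost. It expected some relief from a carbanion at a carbon of a three-membered ring, and from the positive nitrogen beside it.

And the look of the transition state? The forecaster reasoned that a product so costly should lend its shape to the saddle point. It therefore expected the bond from carbon to hydrogen to be stretched a good way, and it expected the bond from nitrogen to hydrogen to be close to complete.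

Now the calculation. On the shape of the route, the path runs in one stage. At the top of it the calculation finds a single imaginary frequency of 1448i cm-1. Which atoms move in that mode? In the calculation, N7-H2 makes up 52% of the stretching of the two forming and breaking bonds in the imaginary mode, and C2-H2 makes up 48% of the stretching of the two forming and breaking bonds in the imaginary mode. For the geometry, start from the ends: the calculation gives C2-H2 measuring 1.10 Å at the reactant end of the path, and it gives N7-H2 measuring 1.02 Å at the product end of the path. Between them, the saddle point shows 1.24 Å for N7-H2 and 1.34 Å for C2-H2 at the transition state.

How far have the bonds changed there? One word on definitions: the bond orders are of Wiberg's kind, in the IAO basis and the charges are IAO charges. The calculation gives an N7-H2 bond order of 0.45 at the transition state and a C2-H2 bond order of 0.44. As a single figure, on average the two forming and breaking bonds stand at 51% of their change in bond order. Where does the charge sit? At the start the calculation puts -0.06 e on C2 at the reactant end of the path and 0.13 e on H2. At the saddle point it puts -0.24 e on C2 at the transition state and 0.24 e on H2.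

Now you need energies, and a convention for them: what follows is electronic energy at B3LYP-D3(BJ)/def2-SVP in the gas phase wherever nothing else is named, with each barrier counted from the minimum at the reactant end of the path. For the step from end to end the calculation gives a reaction energy of 40.1 kcal/mol in electronic energy between the minima at the two ends of the path at B3LYP-D3(BJ)/def2-SVP in the gas phase. How high is the climb to the saddle point? According to the calculation, the same saddle point gives a barrier in electronic energy above the minimum at the reactant end of the path in the gas phase of 58.5 kcal/mol at M06-2X/def2-TZVP, 56.6 kcal/mol at ωB97M-V/def2-TZVP and 57.7 kcal/mol at B3LYP-D3(BJ)/def2-SVP.

That leaves the guesses, one at a time. On the height of the climb, the blind forecast of 65.0 kcal/mol for the barrier in electronic energy above the minimum at the reactant end of the path at B3LYP-D3(BJ)/def2-SVP in the gas phase came out 7.3 kcal/mol too high. On the new bond to nitrogen, the blind forecast of 1.25 Å for N7-H2 at the transition state came out 0.01 Å too long, which counts as a hit. On the old bond to carbon, the forecast of 1.45 Å for C2-H2 came out 0.11 Å too long, which counts as a hit. On the place of the saddle point along the route, the blind forecast that the transition state would be late does not hold: the saddle point is central.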